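`C[N+:8](C)([CH2:3][CH3:4])[CH-:7]c1ccc(F)cc1`

Let's start with what stands on the board. N8 carries a formal positive charge and four carbon groups: two methyl groups, an ethyl group attached through C3, and C7. C7 carries a formal negative charge, one hydrogen and a para-fluorophenyl ring. H4 stands on C4, the methyl end of the ethyl group. H4, C4, C3, N8 and C7 make a chain of five atoms.

Here is the step as drawn: `C[N+:8](C)([CH2:3][CH3:4])[CH-:7]c1ccc(F)cc1>>[CH2:4]=[CH2:3].C[N:8](C)[CH2:7]c1ccc(F)cc1`. As drawn, from left to right, this step is an alpha',beta elimination of a free ammonium ylide over five centres, the ylide carbon taking the beta hydrogen, giving an alkene and a tertiary amine. We read the changes off the two sides. H4-C7 forms. H4-C4 breaks, C3-N8 breaks, and C4-C3 rises to a double bond. The formal charges on N8 and C7 are gone on the product side.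

The saddle point of this step and the minima on both sides were optimised at B3LYP-D3(BJ)/def2-SVP. Every other level here is a single point on those geometries. How high is the barrier at each level? What does each level give for the reaction energy? And how large is the shift from the geometry's own level to each of the others?

What follows is electronic energy at B3LYP-D3(BJ)/def2-SVP in the gas phase wherever nothing else is named, with each barrier counted from the reactant at its lowest located minimum. We begin with a barrier of 7.5 kcal/mol in electronic energy above the reactant at its lowest located minimum at B3LYP-D3(BJ)/def2-SVP in the gas phase. Keeping the basis set and taking another functional, we arrive at a barrier of 14.4 kcal/mol in electronic energy above the reactant at its lowest located minimum at ωB97X-D/def2-SVP//B3LYP-D3(BJ)/def2-SVP in the gas phase. Another functional and another basis set bring us to a barrier of 17.4 kcal/mol in electronic energy above the reactant at its lowest located minimum at ωB97M-V/def2-TZVP//B3LYP-D3(BJ)/def2-SVP in the gas phase.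

Now we turn to the two sides of the step, the alkene and the tertiary amine against the starting material. The calculation arrives at a reaction energy in electronic energy between the separate, relaxed molecules of the two sides at B3LYP-D3(BJ)/def2-SVP in the gas phase that comes to -28.5 kcal/mol. Beside it we write a reaction energy in electronic energy between the separate, relaxed molecules of the two sides at ωB97X-D/def2-SVP//B3LYP-D3(BJ)/def2-SVP in the gas phase that comes to -28.5 kcal/mol. The third entry on the board is a reaction energy in electronic energy between the separate, relaxed molecules of the two sides at ωB97M-V/def2-TZVP//B3LYP-D3(BJ)/def2-SVP in the gas phase that comes to -30.5 kcal/mol.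

Now the shifts, taken in the same order. Going from B3LYP-D3(BJ)/def2-SVP to ωB97X-D/def2-SVP//B3LYP-D3(BJ)/def2-SVP, in electronic energy in the gas phase, raises the barrier, counted from the reactant at its lowest located minimum, by 6.9 kcal/mol. For the remaining level, going from B3LYP-D3(BJ)/def2-SVP to ωB97M-V/def2-TZVP//B3LYP-D3(BJ)/def2-SVP, in electronic energy in the gas phase, raises the barrier, counted from the reactant at its lowest located minimum, by 9.9 kcal/mol.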